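The bonds to be made and broken stand in `CS[C:2](=[S:8])[O:9][C:6]1([CH:1](F)F)CCCCC1>>CS[C:2]([SH:8])=[O:9].F[C:1](F)=[C:6]1CCCCC1`. H1-S8 forms. H1-C1 breaks, and C6-O9 breaks. The step drawn here, read from left to right, is a Chugaev elimination.

Read from the left, the structure holds a carbon, C2, that carries a methylthio group, a double bond to S8 and a single bond to O9. O9 is joined to C6, a member of a six-membered carbocycle. C6 also bears C1, and C1 carries two fluorine atoms and H1. H1 passes from C1 to S8, and O9 parts from C6. On the right, C2-S8 drops to a single bond, O9-C2 rises to a double bond and C1-C6 rises to a double bond. Two molecules result: in one, C2 bears the methylthio group, O9 and S8, with the former H1 now on S8; in the other, C1 holds the two fluorine atoms and C6 stays in the carbocycle.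

The saddle point between the two sides has the reacting atoms in a ring of six atoms: H1, S8, C2, O9, C6 and C1. That saddle point and the minima on both sides were optimised at B3LYP-D3(BJ)/def2-SVP, the geometry's own level. How high does this saddle point stand above the reactant? And how far does that number differ when the same geometries are taken to other levels?

The setting, unless another is named: electronic energy, B3LYP-D3(BJ)/def2-SVP, the gas phase, with a barrier measured from the reactant at its lowest located minimum.

Every other level here is a single point on those geometries. Two of these single points share a functional name and name different basis sets. With B3LYP-D3(BJ)/def2-SVP as the reference, B3LYP/6-31G(d)//B3LYP-D3(BJ)/def2-SVP moves the barrier, counted from the reactant at its lowest located minimum, by no more than 1.0 kcal/mol, in electronic energy in the gas phase: the two values count as about the same (this shift includes the effect of dropping the dispersion correction). With B3LYP-D3(BJ)/def2-SVP as the reference, B3LYP/def2-SVP//B3LYP-D3(BJ)/def2-SVP gives a barrier, counted from the reactant at its lowest located minimum, that is 1.1 kcal/mol lower, in electronic energy in the gas phase. A third single point keeps the name of the geometry's own functional and names another basis set. With B3LYP-D3(BJ)/def2-SVP as the reference, B3LYP-D3(BJ)/def2-TZVP//B3LYP-D3(BJ)/def2-SVP gives a barrier, counted from the reactant at its lowest located minimum, that is 3.6 kcal/mol lower, in electronic energy in the gas phase. The fourth names another functional, with the basis set of the third. With B3LYP-D3(BJ)/def2-SVP as the reference, PBE0-D3(BJ)/def2-TZVP//B3LYP-D3(BJ)/def2-SVP moves the barrier, counted from the reactant at its lowest located minimum, by no more than 0.1 kcal/mol, in electronic energy in the gas phase: the two values count as about the same.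

As for the height of this one saddle point, the barrier in electronic energy above the reactant at its lowest located minimum in the gas phase, always with the saddle point and the minima on both sides as optimised at B3LYP-D3(BJ)/def2-SVP, comes to 39.7 kcal/mol at B3LYP-D3(BJ)/def2-SVP, 38.7 kcal/mol at B3LYP/6-31G(d), 38.6 kcal/mol at B3LYP/def2-SVP, 36.1 kcal/mol at B3LYP-D3(BJ)/def2-TZVP and 39.8 kcal/mol at PBE0-D3(BJ)/def2-TZVP.

The energy between the two sides is a separate question: what lies between the left side and the right at each level? The geometry's own level carries a reaction energy of 14.4 kcal/mol at B3LYP-D3(BJ)/def2-SVP in the gas phase, in electronic energy, between the separate, relaxed molecules of the two sides. The first of the single points yields a reaction energy of 8.6 kcal/mol at B3LYP/6-31G(d)//B3LYP-D3(BJ)/def2-SVP in the gas phase, in electronic energy, between the separate, relaxed molecules of the two sides. The second yields a reaction energy of 6.1 kcal/mol at B3LYP/def2-SVP//B3LYP-D3(BJ)/def2-SVP in the gas phase, in electronic energy, between the separate, relaxed molecules of the two sides. The third yields a reaction energy of 7.8 kcal/mol at B3LYP-D3(BJ)/def2-TZVP//B3LYP-D3(BJ)/def2-SVP in the gas phase, in electronic energy, between the separate, relaxed molecules of the two sides. The fourth yields a reaction energy of 11.0 kcal/mol at PBE0-D3(BJ)/def2-TZVP//B3LYP-D3(BJ)/def2-SVP in the gas phase, in electronic energy, between the separate, relaxed molecules of the two sides.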